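The 4-fluorophenyl member: `Fc1ccc([C:4]#[N+:2][CH2-:3])cc1.Fc1ccc([C:8]#[CH:5])cc1>>Fc1ccc([C:4]2=[N:2][CH2:3][CH:5]=[C:8]2c2ccc(F)cc2)cc1`. The 2-pyridyl member: `Fc1ccc([C:4]#[N+:2][CH2-:3])cc1.c1ccc([C:8]#[CH:5])nc1>>Fc1ccc([C:4]2=[N:2][CH2:3][CH:5]=[C:8]2c2ccccn2)cc1`. Each of the two reactions drawn here, read from left to right, is a 1,3-dipolar cycloaddition of a nitrile ylide to an alkyne.

One swap, on the alkyne: the group on C8 is a 4-fluorophenyl ring in the 4-fluorophenyl member and a 2-pyridyl ring in the 2-pyridyl member. In the 2-pyridyl member, C8 is attached to the ring carbon next to the ring nitrogen; in the 4-fluorophenyl member, the fluorine stands para to C8. The ylide is the same molecule in both reactions: a 4-fluorophenyl ring on C4, C4 triple-bonded to N2, which has a positive formal charge, and N2 bonded to C3, a methylene carbon with a negative formal charge. Each alkyne is terminal, with a hydrogen on C5 and the swapped group on C8.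

In both reactions, C4-C8 forms and C3-C5 forms, and no bond breaks as drawn. C8-C5, triple in the alkyne, is drawn double in the product. The swapped group stands directly on a reacting atom: C8 is one end of the new C4-C8 bond. Each product has a five-membered ring made of C4, N2, C3, C5 and C8, with one carbon-nitrogen double bond and the double bond C8-C5. C3 is a methylene carbon in the ring, C4 carries the 4-fluorophenyl ring of the ylide, and the neighbouring C8 carries the swapped group.

Either member's barrier starts from the separated molecules; two barriers that lie 1.0 kcal/mol or less apart count as too close to call; each structure is the one optimised at B3LYP-D3(BJ)/def2-SVP, whatever the level of its energy; electronic energy and the gas phase apply to every barrier here. At B3LYP/def2-SVP, the 4-fluorophenyl member has a barrier of 12.0 kcal/mol and the 2-pyridyl member one of 13.5 kcal/mol: the two lie 1.5 kcal/mol apart, and the 4-fluorophenyl member has the lower barrier. At B3LYP-D3(BJ)/def2-SVP one finds a barrier of 3.3 kcal/mol for the 4-fluorophenyl member and of 2.3 kcal/mol for the 2-pyridyl member; the gap, 1.0 kcal/mol, is too close to call. The 4-fluorophenyl member's barrier moves by -8.7 kcal/mol from B3LYP/def2-SVP to B3LYP-D3(BJ)/def2-SVP, the 2-pyridyl member's by -11.2 kcal/mol; with its sign, as the 2-pyridyl member's barrier less the 4-fluorophenyl member's, the gap reads +1.5 kcal/mol and then -1.0 kcal/mol: a move of 2.5 kcal/mol. Over 242 counted pairs, made of 245 reactions of this class, a barrier's move has a median size of 5.9 kcal/mol, a gap's move one of 0.7 kcal/mol, and eight of ten gaps move by no more than 2.1 kcal/mol; the order that is called at B3LYP/def2-SVP, in 137 pairs, stands at B3LYP-D3(BJ)/def2-SVP in 104, is turned round in 15 and is too close to call in 18; this pair is one of those counted. Should a further pair of this class come up, the gap at B3LYP-D3(BJ)/def2-SVP is estimated as the gap at B3LYP/def2-SVP, plus or minus 2.1 kcal/mol in eight cases of ten; the barriers themselves move at least twice as far: 5.9 kcal/mol in the median against 0.7 kcal/mol; the 2.1 kcal/mol comes from the spread of the gaps' moves and says nothing of the error of either level. The gap of this pair moves by 2.5 kcal/mol, which lies beyond the 2.1 kcal/mol that covers eight cases of ten; the pair's order, called at B3LYP/def2-SVP, comes too close to call at B3LYP-D3(BJ)/def2-SVP.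

How often such an estimate holds was counted on some computed cases of the class; for further cases it may hold less often.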